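Start with the drawing. Here is the step: `CC[C:1](=O)[N:2](C)/[CH:5]=[N:9]/CC#N>>CC[C:1](=O)[N:9](CC#N)/[CH:5]=[N:2]/C`.

On the left, C1 is a carbonyl carbon that carries an ethyl group and is bonded to N2. N2 also carries a methyl group and is bonded to C5. C5 holds one hydrogen and is double-bonded to N9. N9 carries a methylene group, and that methylene group ends in a cyano group.

On the right, C1 sits on N9. N9 keeps its cyanomethyl arm and is singly bonded to C5. N2 keeps its methyl group and is double-bonded to C5. C5 still holds its hydrogen.

So C1-N2 breaks and C1-N9 forms. In the same step, N2-C5 rises to a double bond and C5-N9 drops to a single bond. The ethyl group, the carbon-oxygen double bond and the cyano group are drawn alike on both sides.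

The step drawn here, read from left to right, is a 1,3-shift of an acyl group between the two nitrogens of an amidine.

That settles what moves. Now I need the height of the saddle point. From which point do I count it? How far does the number move when I change the method? What happens when a continuum surrounds the molecule? And where does the step end up, in energy?

I fix my terms before I quote anything. The setting, unless another is named: electronic energy, ωB97M-V/def2-TZVP//B3LYP-D3(BJ)/def2-SVP, the gas phase, with a barrier measured from the reactant at its lowest located minimum.

The calculation finds a 41.7 kcal/mol barrier above the reactant at its lowest located minimum, in electronic energy at ωB97M-V/def2-TZVP//B3LYP-D3(BJ)/def2-SVP in the gas phase.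

Now the starting point. This is one molecule rearranging, so there are no separated partners to count from. The path does have a start of its own, though: the minimum at its reactant end. I take that start next. The step has a 37.3 kcal/mol barrier above the minimum at the reactant end of the path, in electronic energy at ωB97M-V/def2-TZVP//B3LYP-D3(BJ)/def2-SVP in the gas phase.

Next I turn to the method. Level after level on the same structures (the saddle point and the minima on both sides, from B3LYP-D3(BJ)/def2-SVP), the barrier in electronic energy above the reactant at its lowest located minimum in the gas phase reads 40.5 kcal/mol at B3LYP-D3(BJ)/def2-SVP, 40.5 kcal/mol at B3LYP-D3(BJ)/6-31G(d), 39.9 kcal/mol at B3LYP-D3(BJ)/def2-TZVP, 41.9 kcal/mol at ωB97X-D/def2-SVP and 41.7 kcal/mol at ωB97M-V/def2-TZVP.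

I set each of the closest comparisons against the level of the geometry. I begin by changing the basis set. From B3LYP-D3(BJ)/def2-SVP to B3LYP-D3(BJ)/6-31G(d)//B3LYP-D3(BJ)/def2-SVP the barrier, counted from the reactant at its lowest located minimum, moves by 0.0 kcal/mol: the two values count as about the same; both barriers are in electronic energy in the gas phase.

I change the basis set again. From B3LYP-D3(BJ)/def2-SVP to B3LYP-D3(BJ)/def2-TZVP//B3LYP-D3(BJ)/def2-SVP the barrier, counted from the reactant at its lowest located minimum, moves by 0.6 kcal/mol: the two values count as about the same; both barriers are in electronic energy in the gas phase.

Then I keep the basis set and change the functional. From B3LYP-D3(BJ)/def2-SVP to ωB97X-D/def2-SVP//B3LYP-D3(BJ)/def2-SVP the barrier, counted from the reactant at its lowest located minimum, rises by 1.4 kcal/mol; both barriers are in electronic energy in the gas phase.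

Last, I surround the molecule with a continuum. Going from the gas phase to a conductor-like polarizable continuum model of toluene at B3LYP-D3(BJ)/def2-SVP, in electronic energy, moves the barrier, counted from the reactant at its lowest located minimum, by 0.5 kcal/mol: the two values count as about the same.

I change the surroundings again. Going from the gas phase to the SMD (solvation model based on density) continuum model of toluene at B3LYP-D3(BJ)/def2-SVP, in electronic energy, moves the barrier, counted from the reactant at its lowest located minimum, by 0.7 kcal/mol: the two values count as about the same.

I make one more change. Going from the gas phase to the SMD (solvation model based on density) continuum model of acetonitrile at B3LYP-D3(BJ)/def2-SVP, in electronic energy, lowers the barrier, counted from the reactant at its lowest located minimum, by 1.1 kcal/mol.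

That leaves the end of the path, where the acyl group sits on N9.

The step has a reaction energy of -0.6 kcal/mol between the minima at the two ends of the path, in electronic energy at B3LYP-D3(BJ)/def2-SVP in the gas phase.

It has a reaction energy of 0.4 kcal/mol between the minima at the two ends of the path, in electronic energy at ωB97M-V/def2-TZVP//B3LYP-D3(BJ)/def2-SVP in the gas phase.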